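Look with me at the reacting atoms of `C[Se@:5](=[O:8])[CH2:2][CH2:7]C1CC1`. Se5 carries a methyl group, a doubly bonded oxygen, O8, and a methylene carbon, C2, and it is drawn as a stereocentre. Next to C2 stands C7, a second methylene carbon. What does C7 bear beyond C2? You find two hydrogens, one of them named H7, and a cyclopropyl group. The ring of that group has three carbons. Now here is the whole reaction as drawn: `C[Se@:5](=[O:8])[CH2:2][CH2:7]C1CC1>>C[Se:5][OH:8].C1CC1[CH:7]=[CH2:2]`. As drawn, from left to right, this step is a selenoxide syn elimination.

What goes in, and what comes out? You start with one neutral molecule, with no formal charge drawn on any atom, and you end with two neutral molecules. Which bonds are lost? At carbon C7, the H7-C7 bond breaks. At selenium, the C2-Se5 bond breaks, and that cuts the molecule in two. What takes the place of these bonds? The H7-O8 bond forms while the Se5-O8 bond drops to a single bond, and this gives `C[Se:5][OH:8]`, where Se5 bears its methyl group and O8, and O8 bears the former H7. The C7-C2 bond rises to a double bond, and this gives `[CH2:2]=[CH:7]C1CC1`, where C7 bears the cyclopropyl group and C2 is a terminal methylene carbon. And the stereocentre? Se5 carries no stereo mark in the drawn product. Which parts of the molecule stand outside the list of changes? You can see that the methyl group and the three-carbon ring have no bond on that list.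

Counted from the reactant at its lowest located minimum: electronic energies, gas phase, geometries from B3LYP-D3(BJ)/def2-SVP throughout. This step's barrier is 19.5 kcal/mol at B3LYP-D3(BJ)/def2-SVP and 27.3 kcal/mol at ωB97M-V/def2-TZVP: it moves by +7.8 kcal/mol. The 62 steps of its class computed alike show +7.7 kcal/mol in the median for that change, eight of ten between +6.2 kcal/mol and +9.2 kcal/mol: this step lies inside that span. A next step of this class computed alike: its barrier at B3LYP-D3(BJ)/def2-SVP plus the class's median, give or take 1.5 kcal/mol, is what to expect at ωB97M-V/def2-TZVP: it held in eight of ten or more of these steps. For this step the sum is 27.2 kcal/mol and the barrier at ωB97M-V/def2-TZVP 27.3 kcal/mol: 0.1 kcal/mol apart, within the allowance; taken as it is, the barrier at B3LYP-D3(BJ)/def2-SVP misses that at ωB97M-V/def2-TZVP by 7.8 kcal/mol; this step is one of the 62 steps counted.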